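A synthetic chemist reads a step like this by drawing arrows, and the forecaster was in that position: it had the two structures, the list of bonds that change and the question, but no energy, no length and no bond order from the calculation. Partner A is `[CH2:1]=N`, which bears C1 and H1, and partner B is `[H]/[N:7]=[CH:4]/[CH:5]=[C:6]=C`, which bears C4, C5, C6 and N7. Partner B carries an imine at one end of a short chain and an allene at the other, and C6 is the middle carbon of that allene.

The arrows are easy to draw. H1 moves from C1 onto N7, and C1 joins C6. So C6-C1 forms, N7-H1 forms and C1-H1 breaks. Along the chain, N7-C4 drops to a single bond, C5-C4 rises to a double bond and C6-C5 drops to a single bond. The methylene end on C6 keeps its double bond, the nitrogen of partner A keeps its double bond to C1, and N7 ends as an amino group on C4. The reacting atoms C1, H1, N7, C4, C5 and C6 make a ring of six atoms at the transition state.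

The forecaster reasoned that breaking a carbon-hydrogen bond directly on an imine carbon would be costly. It expected repayment from the strong new carbon-carbon bond at the allene carbon and from the conjugation of the new chain. It argued that a real barrier would remain, since the carbon-hydrogen bond on C1 should be strong and the nitrogen lone pair of partner A should give no help. The forecaster pictured a stretched C1-H1 at the saddle point and a C6-C1 bond that would still be long and only partly formed. It concluded that the saddle point should sit near the middle of the path, because the breaking should be appreciable while the new carbon-carbon bond would be incomplete.

Now the calculation, beginning with the energy. For all of it, what follows is electronic energy at ωB97M-V/def2-TZVP on geometries from B3LYP-D3(BJ)/def2-SVP in the gas phase wherever nothing else is named, with each barrier counted from the separated molecules. Pulling the two partners into their working shapes has a price, and the electronic distortion energy of partner A at B3LYP-D3(BJ)/def2-SVP in the gas phase, 17.4 kcal/mol, is smaller than that of partner B, 24.7 kcal/mol. The 17.4 kcal/mol of electronic energy to distort partner A, the 24.7 kcal/mol of electronic energy to distort partner B and the electronic interaction energy of -14.7 kcal/mol between them add up to the barrier of 27.4 kcal/mol in electronic energy above the separated molecules at B3LYP-D3(BJ)/def2-SVP in the gas phase. In the calculation the climb comes out as a 36.1 kcal/mol barrier in electronic energy above the separated molecules at ωB97M-V/def2-TZVP//B3LYP-D3(BJ)/def2-SVP in the gas phase. The blind forecast of 32.0 kcal/mol for the barrier in electronic energy above the separated molecules at ωB97M-V/def2-TZVP//B3LYP-D3(BJ)/def2-SVP in the gas phase was 4.1 kcal/mol too low.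

Next comes the geometry, beginning with the new carbon skeleton. The path closes with C6-C1 measuring 1.49 Å at the product end of the path. The optimised structure has C6-C1 measuring 2.02 Å at the transition state. The forecast of 2.15 Å for C6-C1 was 0.13 Å too long, which counts as a hit.

The bond that breaks starts as C1-H1 measuring 1.10 Å at the reactant end of the path and stands at C1-H1 measuring 1.27 Å at the transition state. The forecast of 1.38 Å for C1-H1 was 0.11 Å too long. On the nitrogen side there is N7-H1 measuring 1.45 Å, and then N7-H1 measuring 1.01 Å at the product end of the path.

That leaves the look of the saddle point itself. For the progress of the bonds, bond orders are Wiberg bond orders in the IAO basis and charges are IAO charges, at B3LYP-D3(BJ)/def2-SVP. The three bonds at the heart of the transfer show a C6-C1 bond order of 0.41 at the transition state, an N7-H1 bond order of 0.33 and a C1-H1 bond order of 0.54. The chain of partner B carries an N7-C4 bond order of 1.57, a C5-C4 bond order of 1.34 and a C6-C5 bond order of 1.40. Between the two molecules, partner A has given up 0.03 e of charge at the transition state, and partner B has taken up 0.03 e of charge at the transition state. On the frontier orbitals, the gap from the HOMO of partner A to the LUMO of partner B at B3LYP-D3(BJ)/def2-SVP, 6.0 eV, is smaller than the gap from the HOMO of partner B to the LUMO of partner A at B3LYP-D3(BJ)/def2-SVP, 6.6 eV. The path has a single stage. The computed structure has a synchronicity of 0.96 at the transition state. The three forming and breaking bonds have made 38% of their change in bond order on average at the transition state. The blind forecast that the transition state would be central does not hold: the saddle point is early.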